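`O=[C:8]1[C@H:2]2[C@@H](c3ccc(C(F)(F)F)cc3)C[C@H:3]([CH:5]=[CH:4]2)[O:6]1>>O=[C:8]=[O:6].FC(F)(F)c1ccc([C@H]2C[CH:3]=[CH:5][CH:4]=[CH:2]2)cc1`

`O=[C:8]1[C@H:2]2[C@@H](c3ccccn3)C[C@H:3]([CH:5]=[CH:4]2)[O:6]1>>O=[C:8]=[O:6].c1ccc([C@H]2C[CH:3]=[CH:5][CH:4]=[CH:2]2)nc1`

One class holds both reactions shown: taken from left to right as drawn, either one is a retro-Diels-Alder loss of carbon dioxide from the bicyclic adduct of a 2-pyrone and an alkene.

Both reactions share one bicyclic core and one set of labelled atoms, and the bonds that change are the same in each. On the left-hand side of the 4-(trifluoromethyl)phenyl member and of the 2-pyridyl member stands a single molecule, a bicyclic lactone. Its carbon framework is a six-membered ring. A bridge of C8 and O6 spans that ring from C2 to C3: C8 carries the carbonyl oxygen and is bonded to C2, O6 is bonded to C3, and C4-C5 is the double bond of the ring. The right-hand side of each holds two molecules: carbon dioxide, built from C8, O6 and the carbonyl oxygen, and a six-membered carbon ring with two double bonds. Two bonds break, C2-C8 and C3-O6. C2-C4, C5-C3 and O6-C8 each rise to a double bond, and C4-C5 drops to a single bond. The one group that is changed is the aromatic ring: the 4-(trifluoromethyl)phenyl member carries a 4-(trifluoromethyl)phenyl group where the 2-pyridyl member carries a 2-pyridyl group. On the left-hand side this group stands on the ring carbon bonded to C2, next to an atom whose bonds change, and a methylene carbon links that ring carbon to C3. On the right-hand side it stands on the same carbon, between C2 and the methylene carbon.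

A reaction energy is, for both members, the difference between the separate, relaxed molecules of the two sides, left-hand side subtracted from right-hand side; structures are not part of the comparison: reactants and products are the gas-phase ones in both media; a difference of 1.0 kcal/mol or less is too close to call; above that, the lower reaction energy is the more negative or less positive one; the reaction energies compared are electronic ones, from the single level B3LYP-D3(BJ)/def2-SVP.

Taken in the gas phase, the reaction energy is -3.5 kcal/mol in the 4-(trifluoromethyl)phenyl member's case and -3.0 kcal/mol in the 2-pyridyl member's; with a difference of 0.5 kcal/mol no lower member is named.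

In a conductor-like polarizable continuum model of acetonitrile the reaction energy of the 4-(trifluoromethyl)phenyl member is 0.4 kcal/mol and that of the 2-pyridyl member 1.6 kcal/mol, so that the 4-(trifluoromethyl)phenyl member lies 1.2 kcal/mol lower.

On paper, the 2-pyridyl member's reaction forwards and the 4-(trifluoromethyl)phenyl member's backwards add up to an exchange, whose energy is the 2-pyridyl member's reaction energy less the 4-(trifluoromethyl)phenyl member's.

The 4-(trifluoromethyl)phenyl member's reaction energy shifts by +3.9 kcal/mol between the gas phase and the conductor-like model of acetonitrile; the 2-pyridyl member's shifts by +4.6 kcal/mol: the difference goes from +0.5 kcal/mol to +1.2 kcal/mol, a change of 0.7 kcal/mol.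

For this class the count runs over 107 pairs, which draw on 109 reactions: the median shift of a reaction energy is 3.6 kcal/mol in size, the median change of a difference 0.5 kcal/mol; eight in ten differences change by 0.9 kcal/mol or less; a lower member is named in the gas phase in 50 pairs; in the conductor-like model of acetonitrile that member stays lower in 41, gives way in none, and the call is too close in 9; this pair is one of the pairs counted for the class.

For a pair of the class that was not counted, take the difference in the conductor-like model of acetonitrile to be its value in the gas phase: within 0.9 kcal/mol of that value eight times out of ten; of the 50 ranked pairs the ranking survives in 41; one reaction energy alone shifts by 3.6 kcal/mol in the median, at least double the 0.5 kcal/mol of a difference; the accuracy of the continuum model is not what these counts test.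

This pair's own difference changes by 0.7 kcal/mol between the two settings, within the rule's 0.9 kcal/mol; the call is too close in the gas phase; in the conductor-like model of acetonitrile the lower reaction energy belongs to the 4-(trifluoromethyl)phenyl member.

How often such an estimate holds was counted on some computed cases of the class; for further cases it may hold less often.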